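`C/[CH:7]=[CH:2]/[CH2:9][SiH2:4]c1ccc([N+](=O)[O-])cc1`

One group differs between the two silanes, and it sits on Si4: a 4-nitrophenyl ring in `C/C=C/C[SiH2]c1ccc([N+](=O)[O-])cc1`, a cyclopentyl ring in `C/C=C/C[SiH2]C1CCCC1`. Everything else is identical. The step, drawn here for the 4-nitrophenyl member, is `C/[CH:7]=[CH:2]/[CH2:9][SiH2:4]c1ccc([N+](=O)[O-])cc1>>C[C@H:7]([CH:2]=[CH2:9])[SiH2:4]c1ccc([N+](=O)[O-])cc1`, and the cyclopentyl member has the same atoms reacting. The Si4-C7 bond forms, the Si4-C9 bond breaks, C9-C2 rises to a double bond and C2-C7 drops to a single bond. The varied group is therefore attached directly to an atom that gains one bond and loses another.

What has to be known? Does a change on that very atom touch the barrier at all, and by how much? Do the forming and the breaking bond respond alike? Does the end of the step respond? Each question needs its own number, and the energies need their terms. Energies are given in electronic energy at ωB97M-V/def2-TZVP//B3LYP-D3(BJ)/def2-SVP in the gas phase, unless something else is named, and a barrier is counted from the reactant at its lowest located minimum.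

Now the barrier itself: from the 4-nitrophenyl member to the cyclopentyl member the barrier in electronic energy above the reactant at its lowest located minimum at ωB97M-V/def2-TZVP//B3LYP-D3(BJ)/def2-SVP in the gas phase goes up by 1.1 kcal/mol, from 46.0 kcal/mol to 47.1 kcal/mol.

One number per member says nothing yet about the structure at the top, and the saddle points have to be examined bond by bond. Bond orders are Wiberg bond orders in the IAO basis, at B3LYP-D3(BJ)/def2-SVP.

Take the forming bond. How long is Si4-C7 in each saddle point? Si4-C7 at the transition state of the 4-nitrophenyl member, 2.28 Å, is shorter than that bond at the transition state of the cyclopentyl member, 2.32 Å.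

Then Si4-C9, the bond that breaks. Do its length and the progress of the two bonds differ between the members? The two members are about the same in the Si4-C9 distance, the share of its change in bond order that Si4-C7 has made and the share of its change in bond order that Si4-C9 has made, all at the transition state.

The two distances can also be read within each member. How do they stand for the 4-nitrophenyl member? Si4-C9 at the transition state of the 4-nitrophenyl member, 2.33 Å, is longer than Si4-C7, 2.28 Å. And for the cyclopentyl member? Si4-C7 at the transition state of the cyclopentyl member, 2.32 Å, and Si4-C9, 2.33 Å, are about the same.

A distance is one measure and bond order another. Which bond has moved further in each member? At the transition state of the 4-nitrophenyl member, Si4-C9 is further along than Si4-C7, and Si4-C9 is further along than Si4-C7 at the transition state of the cyclopentyl member.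

Where on the path do these structures stand? The transition state is central in both members.

Where does the step end? The reaction energy in electronic energy between the separate, relaxed molecules of the two sides at ωB97M-V/def2-TZVP//B3LYP-D3(BJ)/def2-SVP in the gas phase for the 4-nitrophenyl member, 3.5 kcal/mol, and that for the cyclopentyl member, 3.3 kcal/mol, are about the same.

One check remains for a sceptic. What do the barriers look like from the calculation that produced the geometries? The barrier in electronic energy above the reactant at its lowest located minimum at B3LYP-D3(BJ)/def2-SVP in the gas phase for the 4-nitrophenyl member, 48.8 kcal/mol, and that for the cyclopentyl member, 49.6 kcal/mol, are about the same.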